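The drawn reaction is `c1(/[nH:9][c:4](/c(n(c1=O)CC=C)=C/c1cc(ccc1)OC)=[O:8])=C/CCC.C[OH:3]>>C(=C)Cn1c(/c(=C/CCC)[n:9][c:4](/c1=C/c1cc(OC)ccc1)[OH:8])=O.C[OH:3]`. The ring of the substrate holds six atoms, among them two nitrogens and two carbonyl carbons. One ring nitrogen bears the allyl group, and N9 bears H9. C4, bonded to N9, carries O8 as its carbonyl oxygen. The ring carbon on the other side of N9 bears a butylidene group, and the ring carbon beside C4 bears a methoxybenzylidene group. The methanol contributes O3 and H3. Between the two sides N9-H9 and H3-O3 break, and O8-H3 and H9-O3 form. In the product N9-C4 gains double-bond character and C4-O8 turns into a single bond. In kind, the step is a proton shift from a nitrogen to the oxygen of the carbonyl group beside it, with methanol carrying the proton.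

The forecaster had the structures, the bonds that change, the method and the questions, but no number. The forecaster reasoned that the cis ring amide would point H9 and O8 the same way. The forecaster pictured one methanol bridging them in a cyclic array. The forecaster expected O3 to accept H9 as H3 moved to O8 in one concerted event. The forecaster reasoned that this bridge would be cheaper than a direct four-centre shift. The forecaster argued that the barrier would still include the penalty of losing the amide form. Conjugation of the new double bond at N9 with the butylidene alkene and the ring carbonyl should ease that penalty slightly. The forecaster judged that the hydrogen on N9 would be somewhat more acidic than in a simple amide. The forecaster reasoned from simple amides relayed by one water, and it judged methanol a slightly better relay. In the gas phase charge separation should find no stabilisation, so the barrier should not fall much below that reference. Both protons should be roughly shared at the saddle point. The forecaster expected O8, as the better base, to pull H3 strongly and stretch H3-O3. The forecaster mistook N9-H9 for the shorter bond, though an N-H bond is longer than an O-H bond, and pictured it as a less polar bond that would stretch as H9 moved onto a methoxide-like O3.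

The structures and energies were taken from OrbMol v2 (a neural network potential). The potential approximates ωB97M-V with def2-TZVPD. The electronic energies were corrected by a small network trained on related steps at the potential's target DFT level. Energies are gas-phase electronic energy, measured from the complex of both partners. The step comes with an 8.5 kcal/mol reaction energy, from start to end of the path, with the products still together as one complex. Its transition state gives a barrier that comes to 19.1 kcal/mol, and the blind guess of 20.0 kcal/mol for the barrier came out 0.9 kcal/mol too high. The start is one located arrangement of the partners, in one conformer, which need not be the lowest.

The geometry of the two new bonds to hydrogen comes next. O8-H3 at the saddle point, 1.21 Å, and H9-O3, 1.20 Å, are about the same. The product has an O8-H3 separation of 0.99 Å at the path's end and H9-O3 measuring 0.98 Å at the path's product end. The bond orders are Wiberg values, from GFN2-xTB. The new bonds show O8-H3 with a bond order of 0.42 in the transition state and H9-O3 with a bond order of 0.46. The bonds at C4 show N9-C4 with a bond order of 1.45 and C4-O8 with a bond order of 1.35. The breaking bonds show N9-H9 with a bond order of 0.40 and H3-O3 with a bond order of 0.41.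

The bond to the ring nitrogen has N9-H9 of length 1.02 Å at the path's start, and next comes N9-H9 measuring 1.29 Å at the transition state. The forecast of 1.28 Å for N9-H9 was 0.01 Å too short. The bond within the methanol has H3-O3 measuring 0.97 Å at the path's start, and next comes H3-O3 measuring 1.22 Å at the saddle point. The guess of 1.25 Å for H3-O3 proved 0.03 Å too long. Electronic energies include no zero-point energy, and a hydrogen moves in this step.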